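`C/[CH:7]=[CH:8]/[CH2:5][O:1]/[CH:3]=[CH:2]/c1cccnc1`

Six atoms carry all the change here: O1, C3, C2, C7, C8 and C5, and at the saddle point they form a ring of six atoms in a boat shape. The starting material is `C/[CH:7]=[CH:8]/[CH2:5][O:1]/[CH:3]=[CH:2]/c1cccnc1`, an ether in which O1 links the allyl-type carbon C5 to the vinyl carbon C3. The pyridyl ring hangs on C2 and a methyl group on C7. To reach the aldehyde `C[C@@H:7]([CH:8]=[CH2:5])[C@H:2](c1cccnc1)[CH:3]=[O:1]`, C2-C7 forms and O1-C5 breaks. Around them the drawn bonds swap places. C3-O1 rises to a double bond, and so does C5-C8. C2-C3 drops to a single bond, and so does C8-C7. C2 and C7 both end up as stereocentres in the product.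

All structures, the saddle point and the minima on either side of it, were optimised once, and the other levels are energies taken on those same structures. How high is the barrier, and what does each change of level do to it? The convention comes next: the level is B3LYP-D3(BJ)/def2-SVP in the gas phase and the energies are given in electronic energy, unless something else is named; a barrier is counted from the reactant at its lowest located minimum.

The shifts are taken one level after another, beginning with the two that share a basis set. For this rearrangement, in electronic energy in the gas phase, the change from B3LYP-D3(BJ)/def2-SVP to B3LYP/6-31G(d)//B3LYP-D3(BJ)/def2-SVP raises the barrier, counted from the reactant at its lowest located minimum, by 4.0 kcal/mol. With the dispersion term kept, in electronic energy in the gas phase, the change from B3LYP-D3(BJ)/def2-SVP to B3LYP-D3(BJ)/6-31G(d)//B3LYP-D3(BJ)/def2-SVP lowers the barrier, counted from the reactant at its lowest located minimum, by 1.6 kcal/mol. Next come the two levels built on another functional: in electronic energy in the gas phase, the change from B3LYP-D3(BJ)/def2-SVP to M06-2X/6-311+G(d,p)//B3LYP-D3(BJ)/def2-SVP raises the barrier, counted from the reactant at its lowest located minimum, by 6.9 kcal/mol. Likewise, in electronic energy in the gas phase, the change from B3LYP-D3(BJ)/def2-SVP to M06-2X/def2-TZVP//B3LYP-D3(BJ)/def2-SVP raises the barrier, counted from the reactant at its lowest located minimum, by 8.8 kcal/mol. For the remaining level, in electronic energy in the gas phase, the change from B3LYP-D3(BJ)/def2-SVP to ωB97X-D/def2-TZVP//B3LYP-D3(BJ)/def2-SVP raises the barrier, counted from the reactant at its lowest located minimum, by 6.3 kcal/mol.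

Now the barriers themselves, for anyone who wants to quote a value for this boat saddle point together with its level: keeping the structures of the saddle point and of the minima on both sides as B3LYP-D3(BJ)/def2-SVP gave them, the barrier in electronic energy above the reactant at its lowest located minimum in the gas phase is 27.6 kcal/mol at B3LYP-D3(BJ)/def2-SVP, 31.5 kcal/mol at B3LYP/6-31G(d), 25.9 kcal/mol at B3LYP-D3(BJ)/6-31G(d), 34.5 kcal/mol at M06-2X/6-311+G(d,p), 36.4 kcal/mol at M06-2X/def2-TZVP and 33.8 kcal/mol at ωB97X-D/def2-TZVP.

What about the energy of the aldehyde against the ether? At the geometry's own level the calculation finds a -10.3 kcal/mol reaction energy in electronic energy between the separate, relaxed molecules of the two sides at B3LYP-D3(BJ)/def2-SVP in the gas phase. The same step has a -6.4 kcal/mol reaction energy in electronic energy between the separate, relaxed molecules of the two sides at B3LYP/6-31G(d)//B3LYP-D3(BJ)/def2-SVP in the gas phase, and with the dispersion term a -11.4 kcal/mol reaction energy in electronic energy between the separate, relaxed molecules of the two sides at B3LYP-D3(BJ)/6-31G(d)//B3LYP-D3(BJ)/def2-SVP in the gas phase. Then come a -12.6 kcal/mol reaction energy in electronic energy between the separate, relaxed molecules of the two sides at M06-2X/6-311+G(d,p)//B3LYP-D3(BJ)/def2-SVP in the gas phase and a -9.9 kcal/mol reaction energy in electronic energy between the separate, relaxed molecules of the two sides at M06-2X/def2-TZVP//B3LYP-D3(BJ)/def2-SVP in the gas phase. The series closes with a -13.1 kcal/mol reaction energy in electronic energy between the separate, relaxed molecules of the two sides at ωB97X-D/def2-TZVP//B3LYP-D3(BJ)/def2-SVP in the gas phase.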